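What can I read off two unrelated reactions as drawn, one that moves a hydrogen and one that moves none, and what does the calculation add for each of them?

Start with the drawings: the first reaction is `C=[CH:7][CH:12](C(C)[C:3](O)=[O:8])[OH:10]>>C=[CH:7][C:3](O)(C(C)[CH:12]=[O:10])[OH:8]`, and the second reaction is `C[N:6](C(N)O)[O:4][CH2:9]C>>C[N+:6](C(N)O)([O-:4])[CH2:9]C`.

Take the first reaction whole. What goes in is an open-chain hydroxy acid. At one end of the chain stands a vinyl group, whose inner carbon is C7. The terminal carbon of that vinyl group is on the list of changing bonds nowhere; its double bond to C7 is drawn on both sides. C7 is bonded to C12, and C12 carries a hydroxyl group made of O10 and H10. The next carbon along the chain bears a methyl group. It carries no label and keeps its place between C12 and C3 on both sides. Beyond it stands the carboxylic acid, with C3 as its carbon, O8 as its doubly bonded oxygen and an unlabelled hydroxyl group beside them.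

Two bonds form and two break. C12-C7 breaks and C3-C7 forms: the vinyl group moves from C12 to C3. O10-H10 breaks and O8-H10 forms: H10 moves from O10 to O8. C12-O10 rises to a double bond and C3-O8 drops to a single bond. At the saddle point the reacting atoms C3, C7, C12, O10, H10 and O8 form a ring of six atoms. At the end, C12 is the carbon of an aldehyde group, with O10 as its oxygen. C3 now carries the vinyl group, the unlabelled hydroxyl group and a new hydroxyl group made of O8 and the former H10, which puts two hydroxyl groups on one carbon. The carboxylic acid of the start and the alcohol at C12 are gone.

Each barrier is counted from the minimum at the reactant end of the path; all stand at ωB97M-V/def2-TZVP on geometries from B3LYP-D3(BJ)/def2-SVP in the gas phase. Zero-point and thermal terms come from a frequency calculation at B3LYP-D3(BJ)/def2-SVP, at 298.15 K. The first reaction's barrier in kcal/mol: electronic energy 74.5; with zero-point energy 70.5; enthalpy 70.2; free energy (harmonic, 1 atm) 71.6; free energy (low modes after Grimme, 1 M) 71.2.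

Now the second reaction, a different drawing altogether. What goes in has a nitrogen, N6, bonded to three partners: a methyl group, a carbon bearing an amino group and a hydroxyl group, and O4. O4 sits between N6 and C9, and C9 is the methylene carbon of an ethyl group. One bond forms and one breaks. C9-O4 breaks and C9-N6 forms: the ethyl group moves from O4 to N6, and its methyl end travels with C9. The carbon bearing the amino group and the hydroxyl group stays bonded to N6 on both sides, and the methyl group stays on N6 too. At the end N6 carries four substituents and a formal plus charge, and O4, now bonded to N6 alone, carries a formal minus charge. What stands there at the end is an amine oxide.

The barrier of the second reaction, kind by kind, in kcal/mol: 73.3 (electronic energy), 71.3 (with zero-point energy), 71.2 (enthalpy), 71.4 (free energy, harmonic, 1 atm), 71.5 (free energy, low modes after Grimme, 1 M). From 1 atm to 1 M neither free-energy barrier moves: in each reaction one species becomes one saddle point. What is left of the last step once the standard state is set aside, -0.4 in the first reaction and +0.1 kcal/mol in the second, is the low modes' treatment after Grimme.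

Now set the two drawings next to each other. Both show a carbon group moving to a new atom: a vinyl group in the first reaction, an ethyl group in the second reaction. Both chains are open, with a ring drawn on neither side. The first reaction moves a hydrogen as well, and its carbon-oxygen double bond moves from the acid end of the chain to the alcohol end. It holds carbon, oxygen and hydrogen alone, and its product carries formal charges on no atom. The second reaction holds two nitrogens, and its product carries two formal charges. In the first reaction the hydrogens sit on carbon and on the oxygens. In the second reaction they sit on carbon, on the amino nitrogen and on the hydroxyl oxygen, and every one of them keeps its atom.

Across the pair, one or more of the bonds that form or break in the first reaction end at a hydrogen atom, in the second reaction none does; both start from one molecule and end as one; the two are paired because their electronic barriers lie within 5.0 kcal/mol, their heavy atoms within three, they share no molecule and are not of one class. The first reaction's barrier is the higher by 1.2 kcal/mol in electronic energy; in free energy (low modes after Grimme, 1 M) no more than 1.0 kcal/mol lies between the two. Zero-point energy gives -2.0, the step to enthalpy -0.2, the step to free energy +1.2 and the last step -0.5 kcal/mol to the first reaction's barrier less the second's: in sum -1.5 kcal/mol, from +1.2 kcal/mol in electronic energy to -0.3 kcal/mol in free energy (low modes after Grimme, 1 M); a plus raises the first reaction's barrier against the second's. No other step moves the gap as far as zero-point energy does; that step leads in 74 of every 100 pairs of this kind (a hydrogen at the changing bonds in one reaction alone; both from one molecule to one) chosen as this one is, computed alike, in which one step leads at all; what zero-point energy gives, the step to free energy takes back in part. Adding zero-point energy moves the first reaction's barrier by -4.0 and the second reaction's by -2.0 kcal/mol: the first reaction's step is the lower.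

In the drawn reactant, O10-H10 sits in the hydroxyl group on C12, the carbon that also carries the vinyl group.

The drawings show ten bonds to hydrogen at the start of the first reaction and twelve at the start of the second. Above 2,500 cm-1 the first reaction has ten modes in the reactant and nine at the saddle point, the second twelve and twelve; in both the first count equals the number of bonds to hydrogen atoms; the first reaction has one such mode fewer at its saddle point and one bond to hydrogen that breaks, O10-H10; the second reaction has none fewer and none that breaks. The modes above 2,500 cm-1 move the first reaction's barrier by -5.4 and the second's by +0.2 kcal/mol: the first reaction's part is the lower; all other modes together move the first's by +1.4 and the second's by -2.2 kcal/mol. In this pair, as in 79 of 100 of its kind, the lower zero-point step is that of the reaction with a hydrogen among the atoms whose bonds form or break; here every pair of the kind is counted, whichever step leads, and only the two zero-point steps are compared. Stretches of bonds to hydrogen make up the modes above 2,500 cm-1; the first reaction's saddle point has one such stretch fewer than the reactant, that of the bond to hydrogen that breaks, and that stretch's zero-point energy comes off the barrier; the modes above 2,500 cm-1 put 5.6 kcal/mol between the two zero-point steps, and all other modes together close 3.6 kcal/mol of that gap again.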